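Start with what is drawn. In `C[CH:8](C)[S:7][S@:9](=[O:1])C1CCCC1` the chain of reacting atoms runs from C8 through S7 to S9. C8 carries two methyl groups and H8, the hydrogen that moves. S7 has only C8 and S9 as neighbours. S9 carries a cyclopentyl group and is doubly bonded to O1. The step as drawn is `C[CH:8](C)[S:7][S@@:9](C1CCCC1)=[O:1]>>C[C:8](C)=[S:7].C1CCC([S:9][OH:1])C1`. H8-O1 forms, H8-C8 breaks and S7-S9 breaks. C8-S7 rises to a double bond, and S9-O1 drops to a single bond. H8, O1, S9, S7 and C8 form a ring of five atoms at the transition state.

The other member, `C[CH:8](C)[S:7][S@@:9](=[O:1])C(F)(F)F`, has a trifluoromethyl group on S9 in place of the cyclopentyl group. The varied group therefore stands directly on an atom that loses a bond, and one atom away from O1, which takes up H8.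

The forecaster reasoned that the trifluoromethyl group would pull electron density hard from S9. It expected O1 to be a somewhat poorer base, and it thought that this would slow the hydrogen transfer. The forecaster also argued that the departing sulfur fragment would be a far better leaving group. Negative charge on S9 should be strongly stabilized, and S7-S9 should already be weakened in the reactant. The forecaster pictured the cyclopentyl group as an ordinary donor that would strengthen S7-S9. The leaving-group side was thought to matter more than the basicity of O1. The forecaster concluded that the trifluoromethyl member would have the lower barrier, and it guessed a size for the gap.

Unless the sentence names something else, read every energy as electronic energy at ωB97M-V/def2-TZVP on geometries from B3LYP-D3(BJ)/def2-SVP in the gas phase and every barrier as measured from the reactant at its lowest located minimum. The blind forecast that the trifluoromethyl member would have the lower barrier holds: the barrier in electronic energy above the reactant at its lowest located minimum at ωB97M-V/def2-TZVP//B3LYP-D3(BJ)/def2-SVP in the gas phase for the trifluoromethyl member, 28.9 kcal/mol, is lower than that for the cyclopentyl member, 30.0 kcal/mol. On the size of the gap, the blind forecast of 4.0 kcal/mol for the gap by which the trifluoromethyl member would lie below the other, both barriers taken in electronic energy above the reactant at its lowest located minimum at ωB97M-V/def2-TZVP//B3LYP-D3(BJ)/def2-SVP in the gas phase, came out 2.9 kcal/mol too large. In the calculation, the barrier in electronic energy above the reactant at its lowest located minimum at ωB97M-V/def2-TZVP//B3LYP-D3(BJ)/def2-SVP in the gas phase of the cyclopentyl member lies 1.1 kcal/mol above that of the trifluoromethyl member.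

Now the transition states. Bond orders are Wiberg bond orders in the IAO basis, at B3LYP-D3(BJ)/def2-SVP. The hydrogen in transit comes up with the cyclopentyl group on S9: H8-O1 and H8-C8 are about equally far along at the transition state of the cyclopentyl member. Turning to the trifluoromethyl group, S7-S9 joins the two bonds to H8: H8-O1, H8-C8 and S7-S9 are about equally far along at the transition state of the trifluoromethyl member. Across the pair, the two members are about the same in the mean share of their change in bond order that the three forming and breaking bonds have made, the share of its change in bond order that H8-O1 has made, the share of its change in bond order that H8-C8 has made, the share of its change in bond order that S7-S9 has made and the synchronicity, all at the transition state. On the position of the saddle point along the path, the transition state is central in both members.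

Both members end with `CC(C)=S`, the cyclopentyl member beside `OSC1CCCC1` and the trifluoromethyl member beside `OSC(F)(F)F`. For these end points, the reaction energy in electronic energy between the separate, relaxed molecules of the two sides at ωB97M-V/def2-TZVP//B3LYP-D3(BJ)/def2-SVP in the gas phase for the cyclopentyl member, 18.0 kcal/mol, is higher than that for the trifluoromethyl member, 11.3 kcal/mol. For the level of the geometries alone, the barrier in electronic energy above the reactant at its lowest located minimum at B3LYP-D3(BJ)/def2-SVP in the gas phase for the trifluoromethyl member, 16.4 kcal/mol, is lower than that for the cyclopentyl member, 18.7 kcal/mol.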